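Which bonds have to be made and broken between the labelled atoms of `O=[C:2]=[CH:5]/[CH:7]=[C:9](/c1ccccc1F)[CH:3]=[CH2:8]>>O=[C:2]1[CH2:8][CH:3]=[C:9](c2ccccc2F)[CH:7]=[CH:5]1`?

The step drawn here, read from left to right, is a six-electron ring closure of a dienylketene to a cyclohexa-2,4-dienone.

One bond is made, C2-C8, and none is broken. C2-C8 closes a six-membered ring.

What are the two ends of the new bond? C2 is the central carbon of the ketene, double-bonded to oxygen and to C5, with no hydrogen. C8 is the methylene end of the vinyl group on C9. In the product, C2 is a ketone carbon between C8 and C5, and C8 is a ring methylene between C2 and C3.

What becomes of the other bonds along the chain? C2-C5 drops to a single bond, C5-C7 rises to a double bond, C7-C9 drops to a single bond, C9-C3 rises to a double bond, and C3-C8 drops to a single bond.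

What else stands on the chain? C9 carries a phenyl ring with a fluorine ortho to its bond to C9. C5, C7 and C3 each carry one hydrogen.

The zero of every barrier is the minimum at the reactant end of the path; nothing was optimised in a solvent model: the gas-phase geometries are kept, and the energy in such a model is computed on them as they are; one level serves throughout, B3LYP-D3(BJ)/def2-SVP, and the energies are electronic.

In the gas phase this step's barrier is 6.5 kcal/mol; in a conductor-like polarizable continuum model of toluene it is 6.4 kcal/mol: a change of -0.1 kcal/mol.

With 67 steps of this class counted, the median shift of the barrier is -0.2 kcal/mol; eight of ten lie between -0.3 kcal/mol and -0.1 kcal/mol; this step is one of the counted; it lies at the upper edge of that span.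

If a further step of this class is in question, the estimate of the barrier in the conductor-like model of toluene is the value in the gas phase less 0.2 kcal/mol; that estimate has a margin of 0.1 kcal/mol, the span's greatest distance from the median; what the margin covers is the shift's spread among the counted steps, not a model's error.

Carried out on this step, the rule gives 6.5 kcal/mol less 0.2 kcal/mol, that is 6.3 kcal/mol, and the calculation in the conductor-like model of toluene has 6.4 kcal/mol, so that 0.1 kcal/mol lies between the two, inside the margin; the barrier in the gas phase, left as it is, lies just as far from the value computed in the conductor-like model of toluene, 0.1 kcal/mol.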